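The two starting structures are `Clc1cccc([N:4]=[N+:7]=[N-:6])c1` and `C[C:3]#[C:9]C(F)F`. In the azide, N4 is the nitrogen bonded to the chlorine-bearing aryl ring, N7 stands in the middle of the three-nitrogen chain, and N6 is the terminal atom, with no substituent on it. As drawn, N7 carries a formal positive charge and N6 a formal negative charge. In the alkyne, the triple bond joins C3, which bears a methyl group, to C9, which bears a difluoromethyl group. The azide therefore has two distinct ends, one with the aryl ring and one bare, and the alkyne has two distinct ends as well.

Each end of the azide can meet either end of the triple bond, and the fork follows from that pairing. On path 2, `Clc1cccc([N:4]=[N+:7]=[N-:6])c1.C[C:3]#[C:9]C(F)F>>C[c:3]1[n:6][n:7][n:4](-c2cccc(Cl)c2)[c:9]1C(F)F`, N4-C9 and N6-C3 form. On path 1, `Clc1cccc([N:4]=[N+:7]=[N-:6])c1.C[C:3]#[C:9]C(F)F>>C[c:3]1[n:4](-c2cccc(Cl)c2)[n:7][n:6][c:9]1C(F)F`, N4-C3 and N6-C9 form. Both paths use N4, N6, C3 and C9 for their two new bonds, and only the pairing differs. N7 takes on no new bond on either path. Both drawn products contain a five-membered ring of three neighbouring nitrogens and two carbons. In the product of path 2, the aryl-bearing nitrogen stands next to the carbon with the difluoromethyl group. In the product of path 1, it stands next to the carbon with the methyl group.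

Two questions are open. How far have the new bonds come at the transition state of each path, and do the two bonds of a path keep the same pace? How high does each barrier stand, and can the two paths be told apart by it?

By bond order is meant the Wiberg bond order in the IAO basis, at B3LYP-D3(BJ)/def2-SVP. Take path 2. Its saddle point shows lengths of 2.22 Å for N4-C9 and 2.12 Å for N6-C3 at the transition state of path 2. In the calculation, the two forming bonds have made 22% of their change in bond order on average. As for the pace of the two new bonds, at the transition state of path 2, N6-C3 and N4-C9 are about equally far along, and the structure has a synchronicity of 0.94 at the transition state of path 2.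

The computed saddle point on path 1 contains a ring of five reacting atoms, with lengths of 2.29 Å for N4-C3 and 2.10 Å for N6-C9 at the transition state of path 1. Here the two forming bonds have made 21% of their change in bond order on average, and the structure has a synchronicity of 0.88 at the transition state of path 1.

Now the heights. Unless something else is named, barriers are counted from the complex of the two partners and given in electronic energy, in the gas phase, at ωB97M-V/def2-TZVP//B3LYP-D3(BJ)/def2-SVP. Set side by side, the barrier in electronic energy above the complex of the two partners at ωB97M-V/def2-TZVP//B3LYP-D3(BJ)/def2-SVP in the gas phase on path 2, 24.7 kcal/mol, and that on path 1, 24.7 kcal/mol, are about the same. Expressed as a gap, the barrier in electronic energy above the complex of the two partners at ωB97M-V/def2-TZVP//B3LYP-D3(BJ)/def2-SVP in the gas phase of path 1 and that of path 2 lie 0.0 kcal/mol apart, which counts as about the same. As a verdict on the fork, path 2 and path 1 lie too close to name a winner.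

What, then, sets the two transition states apart? On the progress of the new bonds, the mean share of their change in bond order that the two forming bonds have made at the transition state of path 2, 22%, and that at the transition state of path 1, 21%, are about the same. On the balance between them, the synchronicity at the transition state of path 2, 0.94, is larger than that at the transition state of path 1, 0.88. Each path also has its own pair of distances: N4-C9 at the transition state of path 2, 2.22 Å, is longer than N6-C3, 2.12 Å, and N6-C9 at the transition state of path 1, 2.10 Å, is shorter than N4-C3, 2.29 Å. As for where each saddle point stands on its path, the transition state is early in both paths.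

The two paths end in different products. For these two products, the reaction energy in electronic energy between the minima at the two ends of the path at ωB97M-V/def2-TZVP//B3LYP-D3(BJ)/def2-SVP in the gas phase on path 2, -64.9 kcal/mol, is higher than that on path 1, -68.1 kcal/mol. Recounted with the method of the geometries, the fork shows a 20.4 kcal/mol barrier in electronic energy above the complex of the two partners at B3LYP-D3(BJ)/def2-SVP in the gas phase on path 2. Beside it stands a 21.5 kcal/mol barrier in electronic energy above the complex of the two partners at B3LYP-D3(BJ)/def2-SVP in the gas phase on path 1.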